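`[Pd+:4](<-[OH:1][B-:6](O)(O)[c:3]1cccs1)(<-[P:5](C)(C)c1ccccc1)[c:2]1cc(ccc1-c1noc(n1)C1CCN(C(NCc2ccccc2)=O)CC1)F`

Begin with what stays the same on both sides: C2 keeps its aryl ring on Pd4, with the fluorine, the oxadiazole and the piperidine urea tail, and O1 stays attached to both Pd4 and B6. Here is the step.

`[Pd+:4](<-[OH:1][B-:6](O)(O)[c:3]1cccs1)(<-[P:5](C)(C)c1ccccc1)[c:2]1cc(ccc1-c1noc(n1)C1CCN(C(NCc2ccccc2)=O)CC1)F>>[Pd:4](<-[P:5](c1ccccc1)(C)C)(<-[OH:1][B:6](O)O)([c:3]1cccs1)[c:2]1c(ccc(c1)F)-c1noc(n1)C1CCN(C(=O)NCc2ccccc2)CC1`

What else sits on palladium? Pd4 carries dimethylphenylphosphine through P5. Boron holds O1, its other oxygens and a thienyl ring through C3. Where does that ring sit? The drawing leaves it out, but C3 bridges B6 and Pd4 from the start. What changes, then? Pd4-C3 forms and C3-B6 breaks. The step is an aryl transfer from boron to palladium (a transmetalation). Keep that picture in view, for every figure further down comes from a single calculation on it. The source of both energies and geometries is OrbMol v2, which is a neural network potential.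

Before any figure existed, the forecaster read the drawing alone. The forecaster saw positive palladium and negative boron held together by O1, with the electron-rich thienyl ring already leaning C3 toward Pd4, and judged much of the approach already paid for. Only a slide of C3 from boron onto palladium remained, and the ring could support that carbon by donating electron density to the metal, while the mildly electron-poor aryl group at C2 kept Pd4 electrophilic and the small phosphine stayed out of the way. The distant urea and piperidine tail was counted as a spectator, and the forecaster placed the cost of the step in stretching the carbon-boron bond and straining the ring of Pd4, O1, B6 and C3. The saddle point was pictured as early to middling, with the forming bond already near its finished length and the breaking bond clearly stretched. Cancelling the charge separation to give a neutral palladium diorganyl with a strong new bond, and leaving boric acid weakly held through O1, looked clearly downhill in the gas phase.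

Now turn to the calculation, and note its ground rules. The potential approximates ωB97M-V in def2-TZVPD. You climb from the start along one path. The zero is the starting minimum, in gas-phase electronic energy. The step passes through a saddle point 7.2 kcal/mol above the start. The path started from a single initial conformer. On the barrier the forecaster named 10.0 kcal/mol, which is 2.8 kcal/mol too high. Where does the path finish? The step ends 9.7 kcal/mol below its start, and that leaves a return barrier of 16.9 kcal/mol. For the end minus the start the guess stood at -18.0 kcal/mol, 8.3 kcal/mol too low.

What does the saddle point look like? At the saddle point the four atoms on Pd4 pair off, C3 across from P5 and O1 across from C2. Take the moving carbon first. At the transition state Pd4-C3 stands at 2.12 Å; it is 2.31 Å in the form it leaves and 2.04 Å in the form it reaches. The guess for the forming bond at the saddle point, 2.20 Å, came out 0.08 Å too long. Then look at the other side of that carbon. C3-B6 is 1.67 Å in the form it leaves and 2.02 Å at the saddle. The forecast of 1.92 Å for the breaking bond at the transition state turned out 0.10 Å too short. How does boron answer? The sum of the three oxygen-boron-oxygen angles at B6 moves from 331° through 345° at the transition state to 360°. And the bridge itself? In the form it leaves the angle Pd4-C3-B6 is 85°, at the saddle point 80°. What of the bonds that survive the step? Pd4-O1 is 2.12 Å in the form it leaves and 2.15 Å at the saddle. In the form it leaves Pd4-P5 is 2.23 Å, at the saddle point 2.29 Å, in the form it reaches 2.33 Å. Mark the boundary of all this before you leave it. The other steps of the cycle were not calculated.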